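Look at the groups in this drawing: `CO/[C:7](=[N:8]\C)[N-:5][N+:4]#[C:3]c1ccc(Cl)cc1>>CO[c:7]1[n:8](C)[c:3](-c2ccc(Cl)cc2)[n:4][n:5]1`. As drawn, from left to right, this step is a ring closure of an N-imidoyl nitrile imine to a 4H-1,2,4-triazole. What do you find at the reacting atoms? C3 carries a para-chlorophenyl group, N8 carries a methyl group, and C7, bonded to N8, carries a methoxy group. What is the molecule on the left? It is an open chain of atoms, C3, N4, N5, C7 and N8 in a row, with C3 and N8 at its two ends. C3 and N4 share a triple bond, C7 and N8 share a double bond, and the chain holds two formal charges, plus on N4 and minus on N5. And on the right? One neutral molecule, the triazole: those same atoms now form a five-membered ring of three nitrogens and two carbons, with no formal charge left. Which bond is new? C3-N8 forms, and it closes the ring. Which bonds are gone? None is lost outright: every pair of atoms bonded on the left is still bonded on the right. What you do find is a change of drawn order, once you write the ring with localised bonds. C3-N4 drops from a triple bond to a double bond. C7-N8 drops to a single bond, and N5-C7 rises to a double bond.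

Both reaction energies are differences between the reactant and the product, each at its lowest located minimum, product side less reactant side; the geometries, the harmonic frequencies and the energies all come from one level, B3LYP-D3(BJ)/def2-SVP in the gas phase; throughout this class one molecule becomes another. This step's reaction energy is -51.0 kcal/mol in electronic energy and -48.6 kcal/mol with zero-point energy: a correction of +2.4 kcal/mol. The correction is a change in zero-point energy, the energy that every vibration keeps even at absolute zero: as many molecules leave as entered, and what changes is how stiff the vibrations are. Class aside, over 17,607 computed steps in which one molecule becomes another, none larger than 26 non-hydrogen atoms, the corrections centre on a median of 0.0 kcal/mol, with four in five between -0.9 kcal/mol and +1.9 kcal/mol; for any such step of a class not counted here the rule by the count of molecules lets the electronic reaction energy stand as the estimate; margin 1.9 kcal/mol. Taken by itself, this class has 65 counted steps with a median correction of +2.4 kcal/mol, and +2.1 kcal/mol to +2.7 kcal/mol holds four in five; this step's own correction lies inside that range. On a further step of the class the estimate of the reaction energy with zero-point energy is its electronic reaction energy plus 2.4 kcal/mol, with a margin of 0.3 kcal/mol, that range's farthest reach from its median, which covers at least four in five of the counted steps; such a margin covers the correction alone and says nothing of how accurate either reaction energy is. Worked on this step, the rule by the count of molecules keeps -51.0 kcal/mol; the calculation has -48.6 kcal/mol; the two lie 2.4 kcal/mol apart, outside the count's margin of 1.9 kcal/mol. The class's rule on this step: -51.0 kcal/mol plus 2.4 kcal/mol gives -48.6 kcal/mol, which is the computed value to the tenth; the nearer estimate is the class's. On the same geometries the more reliable ωB97M-V/def2-TZVP gives this step an electronic reaction energy of -58.8 kcal/mol.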